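`CC(=O)/[CH:2]=[N+:7](/C)[O-:1].COC(OC)[C:3]#[CH:5]>>COC(OC)[C:3]1=[CH:5][O:1][N:7](C)[C@@H:2]1C(C)=O`

`CC(=O)/[CH:2]=[N+:7](/C)[O-:1].c1coc([C:3]#[CH:5])n1>>CC(=O)[C@H:2]1[N:7](C)[O:1][CH:5]=[C:3]1c1ncco1`

Read from left to right, both reactions drawn here are of one class: each is a 1,3-dipolar cycloaddition of a nitrone to an alkyne.

The single change between the two structures is the group on C3 of the alkyne. In the dimethoxymethyl member that group is a carbon carrying one hydrogen and two methoxy groups; in the oxazol-2-yl member it is a five-membered ring with one oxygen and one nitrogen, joined to C3 through the ring carbon between those two heteroatoms. The nitrone is the same in both: C2 carries a hydrogen and an acetyl group and is double-bonded to N7, while N7 carries a methyl group and O1, with a formal positive charge on N7 and a formal negative charge on O1. The other alkyne carbon, C5, carries a hydrogen. Two bonds form, C2-C3 and O1-C5, and no bond breaks as drawn. C2-N7 drops to a single bond, and C3-C5 drops to a double bond. The changed group sits directly on C3, an atom that gains a bond. Each product is a neutral five-membered ring running O1, N7, C2, C3, C5 and back to O1, with every substituent on the atom that carried it in the reactants.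

A barrier means, for both members, the height above the separated molecules; the energies at both levels rest on the geometries optimised at B3LYP-D3(BJ)/def2-SVP; all barriers here are electronic energies in the gas phase; which barrier is the lower is said only for gaps over 1.0 kcal/mol.

At B3LYP-D3(BJ)/def2-SVP, the dimethoxymethyl member has a barrier of 4.1 kcal/mol and the oxazol-2-yl member one of 5.7 kcal/mol: the two lie 1.6 kcal/mol apart, and the dimethoxymethyl member has the lower barrier.

At ωB97M-V/def2-TZVP the calculation gives 8.7 kcal/mol for the dimethoxymethyl member and 9.2 kcal/mol for the oxazol-2-yl member: 0.5 kcal/mol apart, and so too close to call.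

The dimethoxymethyl member's barrier moves by +4.6 kcal/mol from B3LYP-D3(BJ)/def2-SVP to ωB97M-V/def2-TZVP, the oxazol-2-yl member's by +3.5 kcal/mol; taken as the oxazol-2-yl member's barrier less the dimethoxymethyl member's, the gap is +1.6 kcal/mol at B3LYP-D3(BJ)/def2-SVP and +0.5 kcal/mol at ωB97M-V/def2-TZVP, a move of 1.1 kcal/mol.

Over 430 counted pairs, made of 410 reactions of this class, a gap moves by 0.5 kcal/mol in the median where a barrier moves by 4.8 kcal/mol (sizes alone), and by 0.9 kcal/mol or less in eight pairs of ten; where the gap is called at B3LYP-D3(BJ)/def2-SVP, in 282 pairs, the order holds at ωB97M-V/def2-TZVP in 232, turns in 1 and is too close to call in 49; the class's count takes in this pair too.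

If a further pair of this class is in question, the gap at B3LYP-D3(BJ)/def2-SVP carries over to ωB97M-V/def2-TZVP as it is, within 0.9 kcal/mol in eight cases of ten; a single barrier is another matter: its median move, 4.8 kcal/mol, is at least twice the gap's, 0.5 kcal/mol; what is counted is what the change of level does to a pair's gap, not the error of either level.

With 1.1 kcal/mol, the move of this pair's gap lies beyond the allowance of 0.9 kcal/mol; and the order that is called at B3LYP-D3(BJ)/def2-SVP cannot be called at ωB97M-V/def2-TZVP.

How often such an estimate holds was counted on some computed cases of the class; for further cases it may hold less often.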